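`[CuH:1]<-1(<-[C:3]2N(C=CN2c2c(C)cc(C)cc2C)c2c(cc(cc2C)C)C)<-[CH2:4]=[CH:5]1CN1CCc2c3[C@@H](CCCc3ccc2Cl)C1`

I begin with what stays put: the bond Cu1-C3, and the chlorinated fused ring system that hangs by its ring nitrogen from a methylene on C5. The stereocentre in that ring system also stays untouched. I write the step down and read it slowly: `[CuH:1]<-1(<-[C:3]2N(C=CN2c2c(C)cc(C)cc2C)c2c(cc(cc2C)C)C)<-[CH2:4]=[CH:5]1CN1CCc2c3[C@@H](CCCc3ccc2Cl)C1>>[Cu:1](<-[C:3]1N(c2c(cc(C)cc2C)C)C=CN1c1c(C)cc(cc1C)C)[C@H:5](CN1CCc2c3[C@@H](CCCc3ccc2Cl)C1)[CH3:4]`. The step is the shift of a hydride from copper to the end carbon of a bound alkene. At the start Cu1 bears a dimesityl imidazolylidene carbene, and H1 sits on the same metal, beside the side-on hold of C4-C5. The origin of both geometries and energies is a neural network potential named OrbMol v2; OrbMol v2 approximates ωB97M-V/def2-TZVPD, and a small network taught at that level on similar steps corrected energies and geometries alike. As the drawing has it, C4-H1 forms, and Cu1-H1 and Cu1-C4 break. On the far side of the step, C4 ends as a methyl group and C5 ends as a new stereocentre carrying Cu1.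

Now I list my open questions. Which end of the alkene keeps the metal, and who chose it? The drawing fixed the direction of addition, the calculation did not choose it, and the direction that puts Cu1 on C4 is not told here. Did the alkene have any rival in the molecule? No other reactive group of the molecule was tested. Which spin state do I take? The complex was computed as a singlet throughout.

Next I turn to the shape, starting with the moving hydrogen. In the first minimum Cu1-H1 is 1.57 Å, at the saddle point 1.61 Å. C4-H1 is 1.59 Å at the saddle. Then I check the metal and the alkene carbons. In the first minimum Cu1-C4 is 2.03 Å, at the saddle point 2.02 Å. C5-C4 is 1.38 Å in the first minimum and 1.45 Å at the saddle. I look at the carbene too. At the transition state Cu1-C3 measures 1.90 Å. What can I say of the lengths in the second minimum? No bond lengths are quoted for the end, as too few were checked.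

Last come the energies. Energies are gas-phase electronic energy, measured from the starting minimum. The path crosses a saddle point 14.6 kcal/mol above the start. The barrier rests on one initial conformer. Counted from the start, the final form is 17.4 kcal/mol lower. What do these energies leave out? The electronic energies hold no zero-point energy, and a hydrogen moves in this step.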